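On seeing `c1ccc(O[C:4]([CH:10]=[C:2]=[O:7])=[O:9])cc1.COC(=O)[CH:6]=[O:3]>>COC(=O)[C@H:6]1[O:9][C:4](Oc2ccccc2)=[CH:10][C:2](=[O:7])[O:3]1`, the forecaster thought the ketene with its ester carbonyl would serve as a four-atom unit and the aldehyde group as a two-atom unit. The step drawn here, read from left to right, is a [4+2] cycloaddition of an alpha-oxoketene with a carbonyl compound to a 1,3-dioxin-4-one. Partner A is `[O:7]=[C:2]=[CH:10][C:4](=[O:9])Oc1ccccc1`, which bears C2, C4, O7, O9 and C10, and partner B is `COC(=O)[CH:6]=[O:3]`, which bears O3 and C6.

What must change in the drawing? Two bonds form, O9-C6 and C2-O3. The product ring has six members. Going round it from C6, the atoms run O9, C4, C10, C2 and O3, and O3 closes the circle back to C6. C4-C10 rises to a double bond. O9-C4, C10-C2 and C6-O3 each drop to a single bond. The phenoxy group stays on C4, and the methyl ester group stays on C6. O7 remains a carbonyl oxygen on C2.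

How would the two new bonds look at the transition state? The forecaster reasoned that C2 would be strongly electrophilic between O7 and the conjugated ester group. It reasoned that O3 would attack C2 readily. The forecaster expected a moderately formed C2-O3 bond. To the forecaster, O9 was a weak nucleophile toward the aldehyde carbon C6. It expected a long O9-C6 separation.

How would the step as a whole look? The forecaster reasoned that in-plane oxygen lone pairs would do the bonding with little twisting of the ketene framework. It expected this to keep the barrier low. The forecaster judged both reactants to be activated. It reasoned that a nucleophile would meet an electrophile at the ketene carbon. It expected an early transition state and a small barrier.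

Is there one saddle point to inspect, and what motion does it carry? The optimised structure has a single imaginary frequency of 256i cm-1, and the path runs in one stage. Its arrangement is s-cis: the non-reacting carbonyl group on C6 has its oxygen on the same side of its bond to C6 as the double bond C6-O3. Of the stretching of the two forming bonds in the imaginary mode, O9-C6 makes up 38%, and of the stretching of the two forming bonds in the imaginary mode, C2-O3 makes up 62%.

How long are the two new bonds at the saddle point? The geometry has an O9-C6 distance of 1.96 Å at the transition state. The forecast of 2.40 Å for O9-C6 came out 0.44 Å too long. For the other bond it has a C2-O3 distance of 1.89 Å. The forecast of 1.85 Å for C2-O3 came out 0.04 Å too short, which counts as a hit. Set beside these stand an O9-C6 distance of 1.43 Å at the product end of the path and a C2-O3 distance of 1.40 Å.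

How far have the bonds come on the way to the ring? Charges are IAO charges and bond orders are Wiberg bond orders in the IAO basis, at B3LYP-D3(BJ)/def2-SVP. The new bonds appear as O9-C6 with a bond order of 0.31 at the transition state and C2-O3 with a bond order of 0.34. Elsewhere among the reacting atoms the structure has C4-C10 with a bond order of 1.26, O9-C4 with a bond order of 1.46 and C10-C2 with a bond order of 1.37. Beside these stand C6-O3 with a bond order of 1.57 and O7-C2 with a bond order of 2.02. O9-C6 stands at 33% of its change in bond order, and C2-O3 stands at 36% of its change in bond order. C2-O3 and O9-C6 are about equally far along at the transition state. The two forming bonds have made 35% of their change in bond order on average at the transition state. The blind forecast that the transition state would be early holds: this is an early transition state.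

Does charge cross from one partner to the other at that point? The structure holds a net charge of -0.02 e on partner A at the transition state and a net charge of 0.02 e on partner B at the transition state.

Now the energies of the step. Energies are given in electronic energy at B3LYP-D3(BJ)/def2-TZVP//B3LYP-D3(BJ)/def2-SVP in the gas phase, unless something else is named, and a barrier is counted from the separated molecules. For the frontier orbitals, the gap from the HOMO of partner A to the LUMO of partner B at B3LYP-D3(BJ)/def2-SVP, 4.2 eV, is smaller than the gap from the HOMO of partner B to the LUMO of partner A at B3LYP-D3(BJ)/def2-SVP, 5.6 eV.

What does the whole step yield? The calculation gives a reaction energy of -16.2 kcal/mol in electronic energy between the separate, relaxed molecules of the two sides at B3LYP-D3(BJ)/def2-TZVP//B3LYP-D3(BJ)/def2-SVP in the gas phase.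

And how high is the pass between the two sides? A cross-check supplies a barrier in electronic energy above the separated molecules at ωB97X-D/def2-SVP//B3LYP-D3(BJ)/def2-SVP in the gas phase that comes to 2.3 kcal/mol. Next comes a barrier in electronic energy above the separated molecules at B3LYP-D3(BJ)/def2-TZVP//B3LYP-D3(BJ)/def2-SVP in the gas phase that comes to 3.7 kcal/mol. The blind forecast of 6.0 kcal/mol for the barrier in electronic energy above the separated molecules at B3LYP-D3(BJ)/def2-TZVP//B3LYP-D3(BJ)/def2-SVP in the gas phase came out 2.3 kcal/mol too high. On the same geometries the more reliable ωB97M-V/def2-TZVP gives this step a reaction energy of -22.3 kcal/mol.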